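The tert-butyl member: `CC[C:2]#[N+:9][CH2-:1].CC(C)(C)[C:8]#[CH:6]>>CC[C:2]1=[N:9][CH2:1][C:8](C(C)(C)C)=[CH:6]1`. The 4-methoxyphenyl member: `CC[C:2]#[N+:9][CH2-:1].COc1ccc([C:8]#[CH:6])cc1>>CC[C:2]1=[N:9][CH2:1][C:8](c2ccc(OC)cc2)=[CH:6]1`. As drawn, from left to right, either reaction is a 1,3-dipolar cycloaddition of a nitrile ylide to an alkyne.

The tert-butyl member and the 4-methoxyphenyl member differ in one group, the one on C8 of the alkyne. In the tert-butyl member, C8 carries a carbon bearing three methyl groups. In the 4-methoxyphenyl member, C8 carries a benzene ring with a methoxy group at the para position, across the ring from the point of attachment. C8 is one of the atoms that gains a bond, and the changed group sits directly on it. The methoxy group of the 4-methoxyphenyl member stands further off.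

The rest of the alkyne is the same in both: it is terminal, and C6 carries a hydrogen. The other molecule is the same nitrile ylide in both members. Its methylene end C1 has the negative formal charge and is joined to N9, which has the positive formal charge. N9 is triple-bonded to C2, and C2 carries an ethyl group.

Two bonds form in each reaction: C2-C6 and C1-C8. No bond breaks as drawn. The C6-C8 triple bond drops to a double bond, and the nitrile triple bond of the ylide becomes a carbon-nitrogen double bond.

Each product holds a five-membered ring with one nitrogen and no formal charges. In that ring the ethyl group stays on C2, and C1 is a methylene carbon lying between N9 and C8.

Each structure is the one optimised in the gas phase, and the solvent model is laid on it by a single point; either member's barrier starts from the separated molecules; electronic energy and the level B3LYP-D3(BJ)/def2-SVP hold for every barrier here; which barrier is the lower is said only for gaps over 1.0 kcal/mol. In the gas phase the barrier is 7.3 kcal/mol for the tert-butyl member and 5.7 kcal/mol for the 4-methoxyphenyl member, a gap of 1.6 kcal/mol with the 4-methoxyphenyl member as the lower. In a conductor-like polarizable continuum model of acetonitrile, the tert-butyl member has a barrier of 9.0 kcal/mol and the 4-methoxyphenyl member one of 7.2 kcal/mol: the two lie 1.8 kcal/mol apart, and the 4-methoxyphenyl member has the lower barrier. Between the gas phase and the conductor-like model of acetonitrile the two barriers move by +1.7 kcal/mol (the tert-butyl member) and +1.5 kcal/mol (the 4-methoxyphenyl member); the 4-methoxyphenyl member's barrier less the tert-butyl member's makes a gap of -1.6 kcal/mol before the change and of -1.8 kcal/mol after, a move of 0.2 kcal/mol. For the 136 pairs counted in this class, which 153 reactions make up, a single barrier moves by a median of 1.8 kcal/mol, the gap of a pair by a median of 0.5 kcal/mol, signs left aside; eight of ten gaps keep within 0.9 kcal/mol; 99 of the pairs have a gap that is called in the gas phase: in the conductor-like model of acetonitrile the order is kept in 89 of these, turned round in none and too close to call in 10; this pair is among those counted. Should a further pair of this class come up, take the gap in the gas phase as the estimate of the gap in the conductor-like model of acetonitrile, usually to within 0.9 kcal/mol; the barriers themselves move at least twice as far: 1.8 kcal/mol in the median against 0.5 kcal/mol; these numbers leave aside how near the continuum model comes to the truth. For this pair the gap's move is 0.2 kcal/mol: within the 0.9 kcal/mol of eight in ten; the 4-methoxyphenyl member has the lower barrier in the gas phase and in the conductor-like model of acetonitrile alike: the order holds.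

How often such an estimate holds was counted on some computed cases of the class; for further cases it may hold less often.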